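A: Start from the drawn reactant, `NC1[CH:6]=[C:3]([CH2:9]O)[O:5]C1=O`. It is a five-membered lactone. The ring oxygen O5 is bonded to C3, C3 is drawn with a double bond to C6, and C3 also carries the hydroxymethyl group through C9. C6 bears one hydrogen, and its other ring neighbour is the carbon with the amino group.

B: And the product, `NC1C(=O)[O+]=[C-]C1CO`?

A: There the hydroxymethyl group sits on C6. So C9-C3 breaks and C9-C6 forms, a shift of the group from one carbon to its neighbour. C3 is left with two ring partners and a formal negative charge, and O5 is drawn with a formal positive charge. C3-C6 drops to a single bond, and C3-O5 rises to a double bond.

B: Which atoms take part at the saddle point?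

A: C9, C3 and C6; at the saddle point the reacting atoms form a ring of three atoms.

B: At which level were the saddle point and the two minima optimised?

A: At B3LYP-D3(BJ)/def2-SVP, in the gas phase. Every other level is a single point on those structures.

B: Then two things are open. How high is the climb for moving a carbon group in this way? And how much does the number move when the level is changed?

A: The convention comes ahead of any energy: unless something else is named, an energy here is an electronic energy at B3LYP-D3(BJ)/def2-SVP in the gas phase, and a barrier is counted from the minimum at the reactant end of the path.

B: Go on, one level after another.

A: For the barrier the calculation gives this series: keeping the structures of the saddle point and of the minima on both sides as B3LYP-D3(BJ)/def2-SVP gave them, the barrier in electronic energy above the minimum at the reactant end of the path in the gas phase is 75.7 kcal/mol at B3LYP-D3(BJ)/def2-SVP, 76.3 kcal/mol at B3LYP/def2-SVP, 74.0 kcal/mol at M06-2X/def2-TZVP and 73.0 kcal/mol at ωB97M-V/def2-TZVP.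

B: What does the dispersion term do on its own?

A: The calculation finds that at B3LYP-D3(BJ)/def2-SVP, in electronic energy, the D3(BJ) dispersion term moves the barrier, counted from the minimum at the reactant end of the path, by 0.6 kcal/mol, which counts as about the same.

B: Now the two triple-zeta levels against the level of the geometry, in the same order.

A: By the calculation, set against B3LYP-D3(BJ)/def2-SVP, M06-2X/def2-TZVP//B3LYP-D3(BJ)/def2-SVP lowers the barrier, counted from the minimum at the reactant end of the path, by 1.7 kcal/mol, both in electronic energy in the gas phase.

B: And the other one?

A: There, by the calculation, set against B3LYP-D3(BJ)/def2-SVP, ωB97M-V/def2-TZVP//B3LYP-D3(BJ)/def2-SVP lowers the barrier, counted from the minimum at the reactant end of the path, by 2.7 kcal/mol, both in electronic energy in the gas phase.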